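`COC(=O)C[C:2]#[N+:5][S-:6].CC(C)(C)[C:3]#[CH:7]>>COC(=O)C[c:2]1[n:5][s:6][cH:7][c:3]1C(C)(C)C`

`C[C:2]#[N+:5][S-:6].CC(C)(C)[C:3]#[CH:7]>>CC(C)(C)[c:3]1[c:2](C)[n:5][s:6][cH:7]1`

Each of the two reactions drawn here, read from left to right, is a 1,3-dipolar cycloaddition of a nitrile sulfide to an alkyne.

The (methoxycarbonyl)methyl member and the methyl member share one alkyne, a terminal one: C7 carries a hydrogen and C3 carries a tert-butyl group. They also share the reacting chain of the nitrile sulfide, C2, N5 and S6, in which a triple bond joins C2 to N5, N5 bears a formal positive charge and S6 a formal negative charge. The two ends of this chain, C2 and S6, bond to the two alkyne carbons: C2-C3 forms and S6-C7 forms. No bond breaks in either member. C2-N5 and C3-C7 are triple bonds in the reactants and ring bonds in the products. The group that varies sits directly on C2, one end of the new bond C2-C3. In the (methoxycarbonyl)methyl member it is a methylene linking C2 to a methyl ester; in the methyl member it is a plain methyl group. Each product is an isothiazole, a five-membered ring holding one nitrogen and one sulfur. The ring runs through C2, N5, S6, C7 and C3, with the varied group on C2, the tert-butyl group on C3 and a hydrogen on C7.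

Two barriers that lie 1.0 kcal/mol or less apart count as too close to call; the geometries come from B3LYP-D3(BJ)/def2-SVP for both kinds of energy, the harmonic frequencies from the same level; the numbers compared are barriers at B3LYP-D3(BJ)/def2-SVP in the gas phase; for either member a barrier is the height above the separated molecules; for the free energies every molecule counts as an ideal gas at 1 atm and 298.15 K; two freely moving molecules have become one body at the saddle point, which trades translation and rotation for vibration, and the free energy counts this trade where the electronic energy does not.

In electronic energy one finds a barrier of 10.3 kcal/mol for the (methoxycarbonyl)methyl member and of 12.2 kcal/mol for the methyl member: the two lie 1.9 kcal/mol apart, and the (methoxycarbonyl)methyl member has the lower barrier.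

In free energy the barrier is 23.9 kcal/mol for the (methoxycarbonyl)methyl member and 24.0 kcal/mol for the methyl member: the two lie 0.1 kcal/mol apart, too close to call.

The (methoxycarbonyl)methyl member's barrier moves by +13.6 kcal/mol from electronic energy to free energy, the methyl member's by +11.8 kcal/mol; the gap between the two, counted as the methyl member's barrier less the (methoxycarbonyl)methyl member's, changes from +1.9 kcal/mol to +0.1 kcal/mol, by 1.8 kcal/mol.

Over 343 counted pairs, made of 273 reactions of this class, a barrier's move has a median size of 11.8 kcal/mol, a gap's move one of 0.4 kcal/mol, and eight of ten gaps move by no more than 1.0 kcal/mol; the order that is called in electronic energy, in 116 pairs, stands in free energy in 84, is turned round in none and is too close to call in 32; this pair is among those counted.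

Should a further pair of this class come up, the estimate of the gap in free energy is the gap in electronic energy, to within 1.0 kcal/mol in eight cases of ten; a barrier by itself moves by 11.8 kcal/mol in the median, at least twice as far as a gap (0.4 kcal/mol); these numbers leave aside how near the harmonic treatment comes to the truth.

This pair's own move of the gap, 1.8 kcal/mol, lies beyond the 1.0 kcal/mol that covers eight cases of ten; the order of the two is called in electronic energy and too close to call in free energy.

How often such an estimate holds was counted on some computed cases of the class; for further cases it may hold less often.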